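Substituents, straight from the drawing: in `FC(F)[C@H:1]1[CH:3]=[CH:4][O:2]1>>FC(F)/[CH:1]=[CH:3]/[CH:4]=[O:2]` the difluoromethyl group sits on C1, which also carries one hydrogen. C3 and C4 carry one hydrogen each and no other group. The left side is a four-membered ring of three carbons and one oxygen, with one carbon-carbon double bond in it.

The step drawn here, read from left to right, is a four-electron ring opening of a 2H-oxete.

Bookkeeping for the step: O2-C1 breaks, and no bond forms between atoms that start apart. C3-C1 rises to a double bond, C4-C3 drops to a single bond and O2-C4 rises to a double bond. That leaves an aldehyde end at C4 and a carbon-carbon double bond next to the difluoromethyl group.

Open questions for me: how stretched is O2-C1 at the saddle point? How far have the other three bonds moved by then? Does charge build up at either end of the breaking bond?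

Geometry comes first. The ring bond starts out as O2-C1 measuring 1.47 Å at the reactant end of the path, and the optimised saddle point has O2-C1 measuring 1.95 Å at the transition state.

For the electron count, charges are IAO charges and bond orders are Wiberg bond orders in the IAO basis, at B3LYP-D3(BJ)/def2-SVP. The breaking bond shows an O2-C1 bond order of 0.55 at the transition state. O2-C1 has made 43% of its change in bond order. The other three bonds stand at an O2-C4 bond order of 1.39, a C3-C1 bond order of 1.27 and a C4-C3 bond order of 1.50.

Now the two ends of the breaking bond. O2 goes from a charge of -0.37 e on O2 at the reactant end of the path to a charge of -0.40 e on O2 at the transition state. C1 goes from a charge of 0.08 e on C1 at the reactant end of the path to a charge of 0.06 e on C1 at the transition state.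

Where does this point lie between reactant and product? This is a central transition state. And the path as a whole? Along the path the bonds change in one stage.

How high is the climb? For the energies, unless something else is named, an energy here is an electronic energy at ωB97M-V/def2-TZVP on geometries from B3LYP-D3(BJ)/def2-SVP in the gas phase, and a barrier is counted from the reactant at its lowest located minimum. The calculation gives a barrier of 31.1 kcal/mol in electronic energy above the reactant at its lowest located minimum at ωB97M-V/def2-TZVP//B3LYP-D3(BJ)/def2-SVP in the gas phase.

Does a polar continuum change that? Going from the gas phase to the SMD (solvation model based on density) continuum model of acetonitrile at B3LYP-D3(BJ)/def2-SVP, in electronic energy, moves the barrier, counted from the reactant at its lowest located minimum, by 0.2 kcal/mol, which counts as about the same.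

Last question: where does the step end? The open-chain product comes with a reaction energy in electronic energy between the separate, relaxed molecules of the two sides at ωB97M-V/def2-TZVP//B3LYP-D3(BJ)/def2-SVP in the gas phase that comes to -23.3 kcal/mol.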